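`[CH2:5]=[N+:6]=[N-:4].COC(OC)[C:1]1=[CH:2]CCC1`

The ring of five reacting atoms, C1, C2, N4, N6 and C5, is where the bonds change in `[CH2:5]=[N+:6]=[N-:4].COC(OC)[C:1]1=[CH:2]CCC1>>COC(OC)[C@:1]12CCC[C@H:2]1[N:4]=[N:6][CH2:5]2`. As drawn, from left to right, this step is a 1,3-dipolar cycloaddition of a diazo compound to an alkene. Read the drawing from the left. The chain of the diazo compound runs from C5, a carbon with two hydrogens, through N6 to the end nitrogen N4. In the alkene, C1 is a ring carbon that carries a side carbon with two methoxy groups, and C2 is its ring neighbour with one hydrogen. Two new bonds have to form, C5-C1 and N4-C2. C1-C2 drops to a single bond, and so does C5-N6. The product is two five-membered rings that share C1-C2.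

A chemist planning this reaction wants one figure for the barrier, and one saddle point offers several. How high is it? How far does the figure move from one kind of energy to the next? Which figure goes in the notebook?

What follows is electronic energy at ωB97M-V/def2-TZVP on geometries from B3LYP-D3(BJ)/def2-SVP in the gas phase, with each barrier counted from the separated molecules, wherever nothing else is named. The plain starting figure from the calculation is a barrier of 15.6 kcal/mol at ωB97M-V/def2-TZVP//B3LYP-D3(BJ)/def2-SVP in the gas phase, in electronic energy, above the separated molecules.

Now the vibrations enter the count. With zero-point energy included, the step has a barrier of 17.6 kcal/mol at ωB97M-V/def2-TZVP//B3LYP-D3(BJ)/def2-SVP in the gas phase, in electronic energy with zero-point energy, above the separated molecules. Seen as a shift, the barrier, counted from the separated molecules, rises by 2.0 kcal/mol when electronic energy with zero-point energy takes the place of electronic energy at B3LYP-D3(BJ)/def2-SVP in the gas phase.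

Heat comes next. The enthalpy of activation is the heat that must go in to bring the separated molecules to the saddle point at constant pressure. For this step the computed figure is a barrier of 16.5 kcal/mol at ωB97M-V/def2-TZVP//B3LYP-D3(BJ)/def2-SVP in the gas phase, in enthalpy, above the separated molecules. As a shift, the barrier, counted from the separated molecules, moves by 0.9 kcal/mol when enthalpy takes the place of electronic energy at B3LYP-D3(BJ)/def2-SVP in the gas phase: the two values count as about the same.

Free energy is the next kind on the list. With every vibration treated as harmonic, the step has a barrier of 30.1 kcal/mol at ωB97M-V/def2-TZVP//B3LYP-D3(BJ)/def2-SVP in the gas phase, in free energy (harmonic, 1 atm), above the separated molecules. Here the barrier, counted from the separated molecules, rises by 14.5 kcal/mol when free energy (harmonic, 1 atm) takes the place of electronic energy at B3LYP-D3(BJ)/def2-SVP in the gas phase.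

The low modes can be handled another way. Treated after Grimme, they give a barrier of 30.2 kcal/mol at ωB97M-V/def2-TZVP//B3LYP-D3(BJ)/def2-SVP in the gas phase, in free energy (low modes after Grimme, 1 atm), above the separated molecules. As a shift, the barrier, counted from the separated molecules, rises by 14.6 kcal/mol when free energy (low modes after Grimme, 1 atm) takes the place of electronic energy at B3LYP-D3(BJ)/def2-SVP in the gas phase.

The last choice is the standard state. Counted by concentration, the harmonic treatment gives a barrier of 28.2 kcal/mol at ωB97M-V/def2-TZVP//B3LYP-D3(BJ)/def2-SVP in the gas phase, in free energy (harmonic, 1 M), above the separated molecules. The Grimme treatment on that same footing gives a barrier of 28.3 kcal/mol at ωB97M-V/def2-TZVP//B3LYP-D3(BJ)/def2-SVP in the gas phase, in free energy (low modes after Grimme, 1 M), above the separated molecules.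

Where does the step lead? The fused product has a -35.3 kcal/mol reaction energy at ωB97M-V/def2-TZVP//B3LYP-D3(BJ)/def2-SVP in the gas phase, in electronic energy, between the minima at the two ends of the path. The same pair of minima shows a -28.1 kcal/mol reaction energy at B3LYP-D3(BJ)/def2-SVP in the gas phase, in electronic energy, between the minima at the two ends of the path.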